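In the reactant `[H]/N=[C:8](/C)[CH2:1][C:6](C)(N)[CH3:4]`, C6 bears an amino group, a methyl group, the methyl carbon C4 and the methylene carbon C1. C1 links C6 to the imine carbon C8, which carries a methyl group of its own and a nitrogen with one hydrogen. The reaction as drawn is `[H]/N=[C:8](/C)[CH2:1][C:6](C)(N)[CH3:4]>>C[C:6](N)=[CH2:1].C[C:8](=N)[CH3:4]`. Its two products are `[CH2:1]=[C:6](C)N`, where the amino group stays on C6, and `C[C:8]([CH3:4])=N`, where C8 holds two methyl groups.

The drawing fixes the bonds: C4-C8 forms, C6-C4 and C1-C8 break, and C6-C1 rises to a double bond. C4 thus passes from C6 to C8, and the backbone is cut at C1-C8. At the transition state the reacting atoms C1, C6, C4 and C8 make up a ring of four atoms.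

From these structures the forecaster reasoned that a saturated methyl group would migrate poorly over such a distance. It concluded that the four-centre transfer would demand a severe barrier. It reasoned that the amino group on C6 would stabilise the electron deficiency developing there. The C6-C4 bond should therefore loosen before C4-C8 forms to any real extent, with C1-C8 cleavage coming as the methyl settles on C8. The transition state should then lie late, and the path should run in two stages, with the methyl departure preceding its arrival and the final fragmentation.

The discussion now follows the path from its reactant end. Barriers are counted from the minimum at the reactant end of the path; unless something else is named they are given in electronic energy, in the gas phase, at B3LYP-D3(BJ)/def2-SVP. The bond orders are of Wiberg's kind, in the IAO basis.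

For the bonds around C4, and for C1-C8, 1% into the stretch of the path in which the bonds change, the electronic energy at B3LYP-D3(BJ)/def2-SVP in the gas phase stands at 34.8 kcal/mol above the minimum at the reactant end of the path; C4-C8 is 2.51 Å long (bond order 0.02), C6-C4 is 1.90 Å long (0.86), C1-C8 is 1.52 Å long (0.98).

Where does the transition state lie? The transition state lies at 39% of the stretch of the path in which the bonds change. The calculation gives a barrier in electronic energy above the minimum at the reactant end of the path at ωB97M-V/def2-TZVP//B3LYP-D3(BJ)/def2-SVP in the gas phase that comes to 88.9 kcal/mol. The path's own profile has a barrier in electronic energy above the minimum at the reactant end of the path at B3LYP-D3(BJ)/def2-SVP in the gas phase that comes to 82.4 kcal/mol. The blind forecast of 66.0 kcal/mol for the barrier in electronic energy above the minimum at the reactant end of the path at B3LYP-D3(BJ)/def2-SVP in the gas phase was 16.4 kcal/mol too low.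

On the position of the saddle point, the blind forecast that the transition state would be late does not hold: the three forming and breaking bonds have made 46% of their change in bond order at the transition state, on average: by that measure (under 40% early, over 60% late) it is central; where it lies on the way, in per cent of the stretch, is another measure.

Do the three bonds change together or one after the other? Along the path C1-C8 lags behind C4-C8, and along the path C1-C8 lags behind C6-C4. The blind forecast that C6-C4 would change before C4-C8 along the path has the numbers leaning in its favour: near the start of the stretch they put C6-C4 ahead, though not by enough on every measure for a firm call. For the overall course of the path, the forecast that the path would run in two stages does not hold: the path runs in one stage.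

Turning to C1 and C8 once more, 100% into the stretch of the path in which the bonds change, the electronic energy at B3LYP-D3(BJ)/def2-SVP in the gas phase stands at 32.1 kcal/mol above the minimum at the reactant end of the path; C4-C8 is 1.51 Å long (bond order 1.00), C6-C4 is 2.83 Å long (0.00), C1-C8 is 2.29 Å long (0.14).

The point at 100% of that stretch is not the path's end: its energy stands 20.0 kcal/mol above the minimum at the product end of the path. The step carries a reaction energy of 12.1 kcal/mol in electronic energy between the minima at the two ends of the path at B3LYP-D3(BJ)/def2-SVP in the gas phase.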